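A methyl group on one ring carbon and a trifluoromethoxy group on another are the two substituents to note in this reaction: `C[C:3]1=[CH:7][C@@H:6](OC(F)(F)F)[O:4]1>>C[C:3](/[CH:7]=[CH:6]\OC(F)(F)F)=[O:4]`. The step drawn here, read from left to right, is a four-electron ring opening of a 2H-oxete.

The reactant, `C[C:3]1=[CH:7][C@@H:6](OC(F)(F)F)[O:4]1`, has a ring of four atoms: C3, C7, C6 and O4. C3 carries the methyl group and is joined by a double bond to C7, which carries one hydrogen. C6 is the saturated ring carbon and the one stereocentre of the molecule. It carries one hydrogen and the trifluoromethoxy group, attached through that group's oxygen. O4 is the ring oxygen, bonded to both C3 and C6, which puts two oxygens on C6. The three fluorines all stand on the carbon of the trifluoromethoxy group, away from the ring atoms.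

Every bond of the ring takes part in the step. O4-C6 breaks, and that opens the ring. O4-C3 rises to a double bond. C7-C6 rises to a double bond. C3-C7 drops to a single bond. The methyl group, the two hydrogens and the trifluoromethoxy group keep their places on C3, C7 and C6, and reactant and product are isomers.

The product, `C[C:3](=[O:4])/[CH:7]=[CH:6]\OC(F)(F)F`, is an open-chain methyl ketone with C3 as its carbonyl carbon and O4 as its carbonyl oxygen. The new carbon-carbon double bond bears the trifluoromethoxy group at C6, and as drawn C3 and the oxygen on C6 stand cis across it.

Gas phase, electronic energies, barriers from the reactant at its lowest located minimum; the geometries come from B3LYP-D3(BJ)/def2-SVP. The barrier of this step: 37.7 kcal/mol at M06-2X/def2-TZVP; 34.4 kcal/mol at ωB97M-V/def2-TZVP; the move, -3.3 kcal/mol. In its class, 206 steps computed alike, the same change comes to -2.7 kcal/mol in the median and to between -3.1 kcal/mol and -2.3 kcal/mol in eight of ten: this step lies under the lower end of that span. The barrier at M06-2X/def2-TZVP with the class's median added came within 0.4 kcal/mol of the barrier at ωB97M-V/def2-TZVP in eight of ten or more of these steps: allow for as much on a next step of the class. For this step the sum is 35.0 kcal/mol and the barrier at ωB97M-V/def2-TZVP 34.4 kcal/mol: 0.6 kcal/mol apart, outside the allowance.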